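Let us put the two molecules on the board and read them slowly. Here is the step as drawn: `CN=[C:1]=[N:8]C.FC(F)[C:6](=[O:7])[OH:4]>>C/N=[C:1](/[NH:8]C)[O:7][C:6](C(F)F)=[O:4]`. We take the left side first. C1 is the central carbon of the carbodiimide; it is doubly bonded to a nitrogen on each side, and each of those two nitrogens carries a methyl group. N8 is one of them. In the acid, C6 is the carboxyl carbon. It bears a difluoromethyl group, the doubly bonded O7 and the singly bonded O4, and O4 holds H4.

As drawn, from left to right, this step is an addition of a carboxylic acid to a carbodiimide over a ring of six, giving the O-acylisourea.

On the right of the arrow, O7 links C1 to C6, N8 holds the former H4 and its methyl group, and the other nitrogen stays doubly bonded to C1. So N8-H4 and C1-O7 are new bonds, and O4-H4 is lost. In the same drawing, C6-O4 rises to a double bond, while O7-C6 and N8-C1 each drop to a single bond.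

Two conventions go up beside the drawing. Unless something else is named, an energy here is an electronic energy at B3LYP-D3(BJ)/def2-SVP in the gas phase, and a barrier is counted from the complex of the two partners. For the bonds, by bond order is meant the Wiberg bond order in the IAO basis, by charge the IAO charge.

Now we follow the path from the reactant end. The atoms to watch are H4, with O4 and N8, and O7, with C1. What do N8-H4, O4-H4 and C1-O7 look like partway up the climb? Once 25% of the stretch of the path in which the bonds change lies behind, the electronic energy at B3LYP-D3(BJ)/def2-SVP in the gas phase has come to 12.5 kcal/mol above the complex of the two partners; N8-H4 measures 1.18 Å (bond order 0.55), C1-O7 measures 2.22 Å (0.14), O4-H4 measures 1.35 Å (0.32).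

Where does the transition state lie? The transition state comes at 30% of the stretch of the path in which the bonds change. Judged by how far the bond changes have come at the transition state, 52% on average (under 40% early, over 60% late), the transition state is central; the per cent of the stretch says where it lies on the way, which is another measure.

How high does the saddle point stand? The climb comes out as a barrier above the complex of the two partners, in electronic energy at B3LYP-D3(BJ)/def2-SVP in the gas phase that comes to 12.7 kcal/mol. Beside it stands a barrier above the complex of the two partners, in electronic energy at ωB97M-V/def2-TZVP//B3LYP-D3(BJ)/def2-SVP in the gas phase that comes to 13.6 kcal/mol.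

Do the bonds change together or one after the other? Along the path N8-H4 changes before C1-O7. What of O4-H4 and N8-H4, the two bonds to H4? Along the path O4-H4 and N8-H4 change together. The path has a single stage.

Which of the two new bonds has come further at the transition state? At the transition state, C1-O7 is less advanced than N8-H4.

Now we turn to C1 and O7 again, with N8-H4 and O4-H4 beside them. Once 98% of the stretch of the path in which the bonds change lies behind, the electronic energy at B3LYP-D3(BJ)/def2-SVP in the gas phase has come to 0.7 kcal/mol above the complex of the two partners; N8-H4 measures 1.02 Å (bond order 0.82), C1-O7 measures 1.48 Å (0.82), O4-H4 measures 1.77 Å (0.07). From the point at 98% of that stretch the energy has 5.7 kcal/mol yet to fall to the minimum at the product end of the path. The step has a -5.0 kcal/mol reaction energy between the minima at the two ends of the path, in electronic energy at B3LYP-D3(BJ)/def2-SVP in the gas phase.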